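`[cH:9]1[cH:10][n:3][n:11][cH:4][n:2]1.CC[C:6](C)=[CH2:7]`

Which bonds have to be made and which broken? Look for C10-C7 and C4-C6 in `[cH:9]1[cH:10][n:3][n:11][cH:4][n:2]1.CC[C:6](C)=[CH2:7]>>CC[C@@:6]1(C)[C@H:4]2[N:11]=[N:3][C@H:10]([CH:9]=[N:2]2)[CH2:7]1`. The step drawn here, read from left to right, is a Diels-Alder reaction of an azine with an alkene.

Start with the azine, `[cH:9]1[cH:10][n:3][n:11][cH:4][n:2]1`. What is it? It is a six-membered ring of three carbons and three nitrogens, and you walk round it as C9, C10, N3, N11, C4, N2 and back to C9. N3 and N11 are neighbours, C4 stands between N11 and N2, and C9 and C10 are neighbouring carbons. Each of the three ring carbons bears one hydrogen. Now the alkene, `[CH2:7]=[C:6](C)CC`. Its double bond joins C6 to C7. C7 is a methylene end with two hydrogens, while C6 bears a methyl group and an ethyl group and has no hydrogen.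

Which atoms meet? C10-C7 forms and C4-C6 forms. Count round the ring and you find C4 and C10 three ring bonds apart, whichever way you go. No bond breaks outright in the drawing. What happens to the others? C7-C6 drops to a single bond. In the ring, C10-N3, N11-C4, C9-C10 and C4-N2 each drop to a single bond, while N3-N11 and C9-N2 each rise to a double bond.

What is new in the product, `CC[C@:6]1(C)[CH2:7][C@H:10]2[CH:9]=[N:2][C@@H:4]1[N:11]=[N:3]2`? It is bicyclic: C4 and C10 are bridgehead carbons, each with one hydrogen, and three two-atom bridges join them, namely N3-N11, C9-N2 and C7-C6. C6 now bears four carbons.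

Geometries from B3LYP-D3(BJ)/def2-SVP; on them electronic energies in the gas phase, barriers from the separated molecules. At B3LYP-D3(BJ)/def2-SVP this step's barrier is 16.9 kcal/mol, at B3LYP-D3(BJ)/def2-TZVP 21.0 kcal/mol: a move by +4.1 kcal/mol. The class's own record, 221 steps computed alike: a median move of +4.3 kcal/mol, eight of ten from +3.6 kcal/mol to +5.5 kcal/mol: this step lies inside that span. For a next step of this class computed alike: add the class's median to the barrier at B3LYP-D3(BJ)/def2-SVP and allow for 1.2 kcal/mol: so near the sum came to the barrier at B3LYP-D3(BJ)/def2-TZVP in eight of ten or more of these steps. For this step too the sum came within the allowance: 21.2 kcal/mol, 0.2 kcal/mol from its barrier at B3LYP-D3(BJ)/def2-TZVP.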